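Two bonds change in `C1C[C@H](C)C[N:4](CC2C(=O)[C@H](C3CCCCC3)O[C@@H](OC)C=2)C1.[CH3:5][Br:3]>>CO[C@H]1C=C(C[N@@+:4]2([CH3:5])CCC[C@H](C)C2)C(=O)[C@H](C2CCCCC2)O1.[Br-:3]`: N4-C5 forms and C5-Br3 breaks. The drawing shows a substitution of halide by a tertiary amine. The substrate has a six-membered saturated ring with one nitrogen and a methyl branch, joined through a methylene group to a second six-membered ring that holds one oxygen, a ketone, a carbon-carbon double bond, a methoxy group and a cyclohexyl group. Which groups sit on the reacting atoms? The nitrogen of the saturated ring is N4, which carries three carbon substituents, two of them ring carbons and the third the methylene group, along with a lone pair and no formal charge. C5 is the carbon of the bromomethane, with three hydrogens and Br3 on it. In the product N4 carries four carbon substituents and a formal positive charge, and Br3 stands alone as bromide. How far apart are N4, C5 and Br3 at the saddle point, and do they lie on a line? The saddle point shows 2.01 Å for N4-C5 and 2.40 Å for C5-Br3 at the saddle, with N4-C5-Br3 at 175° at the saddle point. The lengths to compare with are C5-Br3 measuring 1.94 Å in the path's first minimum and N4-C5 measuring 1.49 Å at the end of the path. How much of each bond is present in the saddle point? Here GFN2-xTB provided the Wiberg bond orders and the charges. The same structure carries an N4-C5 bond order of 0.33 in the transition state and a C5-Br3 bond order of 0.61. Which molecule gives electrons to which? The substrate has given up charge at the transition state, and the bromomethane has taken up charge at the transition state. How high does the step stand in energy? Structures and energies come from OrbMol v2 (a neural network potential). For the energy, gas-phase electronic energy is meant, measured from the separated molecules, if nothing else is said. This step has a barrier that comes to 17.4 kcal/mol. The path was followed from one initial conformer. The potential imitates ωB97M-V with def2-TZVPD.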